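Bonds to make and break in `C[C:6](=O)[NH2:3].C/[N:8]=[CH:9]\N>>C[N:8]([CH:9](N)[C:6](C)=O)[NH2:3]`: C9-C6 and N8-N3 form, C6-N3 breaks, C9-N8 drops to a single bond. The steps of one class all share one pattern of changing bonds between the same elements; in this step a carbon-carbon bond forms, a nitrogen-nitrogen bond forms, a carbon-nitrogen bond breaks and a carbon-nitrogen double bond becomes a single bond; the members are steps that start from two molecules, taken from a public data set and computed anew. Membership goes by the changing bonds and by which of them share an atom, not by what else the molecules bear; the largest member has 10 non-hydrogen atoms.

Now the molecules, for my own later reference. One is acetamide, `C[C:6]([NH2:3])=O`: the carbonyl carbon C6 bears a methyl group, the carbonyl oxygen and the amino nitrogen N3, which carries two hydrogens. The partner, `C/[N:8]=[CH:9]\N`, is a methyl-substituted formamidine. Its imine nitrogen N8 bears the methyl group, and its imine carbon C9 bears one hydrogen and an amino group that has no label. No atom in either molecule carries a formal charge as drawn. Both fragments of the amide end up across the one double bond: the acetyl carbon C6 on the carbon end, the amino nitrogen N3 on the nitrogen end. At the saddle point the reacting atoms C6, N3, N8 and C9 form a ring of four atoms. In the product, C9 is a saturated carbon bearing hydrogen, the amino group, N8 and the acetyl group through C6. N8 bears its methyl group, C9 and N3, and N3 is now an amino group bound to nitrogen, which makes a hydrazine unit.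

The geometries come from B3LYP-D3(BJ)/def2-SVP; the barriers, electronic energies in the gas phase, count from the separated molecules. This step's barrier reads 93.6 kcal/mol at B3LYP/def2-SVP and 87.0 kcal/mol at B3LYP-D3(BJ)/def2-SVP, a move by -6.6 kcal/mol. Eight of ten of the 44 steps of its class computed alike show a move between -7.7 kcal/mol and -5.5 kcal/mol, with a median of -6.6 kcal/mol: this step lies inside that span. Take the barrier at B3LYP/def2-SVP of a next step computed alike and add the median of its class; the barrier at B3LYP-D3(BJ)/def2-SVP should lie within 1.1 kcal/mol of that: it held in eight of ten or more of these steps. For this step the sum of 93.6 kcal/mol and the median is 87.0 kcal/mol; the barrier at B3LYP-D3(BJ)/def2-SVP is 87.0 kcal/mol, 0.0 kcal/mol away, within the allowance; without the median the distance is 6.6 kcal/mol. This step is one of the 44 steps counted.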